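The question: which atoms join in `C[C:4]#[N+:3][N-:9]/[C:2](C)=[N:5]/c1ccccc1>>C[c:4]1[n:3][n:9][c:2](C)[n:5]1-c1ccccc1`, and what do they carry? A methyl group sits on C4, a phenyl group sits on N5, and a second methyl group sits on C2, the carbon next to N5. The step drawn here, read from left to right, is a ring closure of an N-imidoyl nitrile imine to a 4H-1,2,4-triazole. On the left stands an open chain with the atoms in the order C4, N3, N9, C2, N5. C4 is triply bonded to N3, which carries a formal positive charge. N9 carries a formal negative charge and is singly bonded to N3 and to C2, and C2 is doubly bonded to N5. On the right stands a molecule without formal charges, a five-membered ring of two carbons and three nitrogens. The new bond is C4-N5, which joins the two ends of the chain. No bond is gone on the product side. C4-N3, triple on the left, is drawn double on the right; N9-C2 rises to a double bond; C2-N5 drops to a single bond. N5 has two neighbours on the left, C2 and a phenyl carbon, and three on the right, with C4 as the third. Only the level of the energy changes: the geometries are those of B3LYP-D3(BJ)/def2-SVP; a reaction energy is the difference between the reactant and the product, each at its lowest located minimum; electronic energies in the gas phase are used throughout. This step's reaction energy is -52.0 kcal/mol at B3LYP-D3(BJ)/def2-SVP and -51.0 kcal/mol at B3LYP-D3(BJ)/def2-TZVP: a shift of +1.0 kcal/mol. Within the class, over 33 counted steps, the same change of level shifts the reaction energy by +1.2 kcal/mol in the median, by +1.0 kcal/mol to +2.2 kcal/mol in eight of ten; among those counted, this step lies at the lower end of that span. Given a further step of the class, its reaction energy at B3LYP-D3(BJ)/def2-SVP plus 1.2 kcal/mol stands for the one at B3LYP-D3(BJ)/def2-TZVP, allowing 1.0 kcal/mol (how far the span above reaches from its median); the margin is on the shift between the two levels alone, not on how accurate either level is. On this step: -52.0 kcal/mol plus 1.2 kcal/mol gives -50.8 kcal/mol; the value computed at B3LYP-D3(BJ)/def2-TZVP is -51.0 kcal/mol, 0.2 kcal/mol away, inside the margin. With the geometries unchanged, a better level, ωB97M-V/def2-TZVP, gives this step a reaction energy of -59.3 kcal/mol.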